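`Clc1ccccc1[C:8]#[N+:1][O-:4].C1[CH:3]=[CH:9]1>>Clc1ccccc1[C:8]1=[N:1][O:4][C@H:9]2C[C@@H:3]12`

`COc1ccc([C:8]#[N+:1][O-:4])cc1.C1[CH:3]=[CH:9]1>>COc1ccc([C:8]2=[N:1][O:4][C@H:9]3C[C@@H:3]23)cc1`

The pair shown is made of two reactions of a single class: from left to right as drawn, a 1,3-dipolar cycloaddition of a nitrile oxide to an alkene each time.

The alkene is the same in the 2-chlorophenyl member and the 4-methoxyphenyl member: cyclopropene, a three-membered ring with a double bond between C3 and C9 and a methylene carbon as its third atom. It stands on the left-hand side of each reaction beside a nitrile oxide, in which C8 is triply bonded to N1 and N1 carries O4. N1 has a positive formal charge and O4 a negative one. The right-hand side of each reaction is a single molecule with no formal charges. Two new bonds appear there: C8-C3 forms and O4-C9 forms. They close a five-membered ring of C8, N1, O4, C9 and C3, fused to the three-membered ring along C3-C9. C8-N1 drops to a double bond, C3-C9 drops to a single bond, and no bond breaks outright. The one group that changes is the aryl ring, which sits directly on C8 on both sides of each reaction. In the 2-chlorophenyl member, the chlorine stands on the ring carbon next to the one bonded to C8. In the 4-methoxyphenyl member, the methoxy group stands further off, on the ring carbon straight across from it.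

The structures of reactants and products were optimised once, at B3LYP-D3(BJ)/def2-SVP, and both levels use them; one definition serves both members: right-hand side less left-hand side, taken between the separate, relaxed molecules of the two sides; the reaction energies compared are electronic ones, for the gas phase; reaction energies are ranked with their signs, the more negative being the lower, and not ranked at 1.0 kcal/mol or less apart.

At B3LYP/def2-SVP the 2-chlorophenyl member shows a reaction energy of -61.7 kcal/mol, the 4-methoxyphenyl member one of -63.1 kcal/mol; the two differ by 1.4 kcal/mol, with the 4-methoxyphenyl member the lower.

At B3LYP-D3(BJ)/def2-SVP the reaction energy of the 2-chlorophenyl member is -68.3 kcal/mol and that of the 4-methoxyphenyl member -69.0 kcal/mol; the two differ by 0.7 kcal/mol: too close to call.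

The difference, the 4-methoxyphenyl member's reaction energy less the 2-chlorophenyl member's, is what a formal exchange would cost or give: the 4-methoxyphenyl member's reaction forwards together with the 2-chlorophenyl member's backwards.

Between B3LYP/def2-SVP and B3LYP-D3(BJ)/def2-SVP the shifts in reaction energy are -6.6 kcal/mol for the 2-chlorophenyl member, -5.9 kcal/mol for the 4-methoxyphenyl member: the difference goes from -1.4 kcal/mol to -0.7 kcal/mol, a change of 0.7 kcal/mol.

From 961 reactions of this class 865 pairs were formed and counted: the median shift of a reaction energy is 7.4 kcal/mol in size, the median change of a difference 0.6 kcal/mol; eight in ten differences change by 1.3 kcal/mol or less; for the 597 pairs that can be ranked at B3LYP/def2-SVP, the ranking at B3LYP-D3(BJ)/def2-SVP is the same in 528, reversed in 8 and too close to call in 61; this pair is part of that count.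

If the pair is a new one of this class, no correction is applied: the difference at B3LYP/def2-SVP is taken over at B3LYP-D3(BJ)/def2-SVP, and eight times out of ten that misses by 1.3 kcal/mol or less; the lower member stays the lower in 528 of 597 pairs that can be ranked; the 0.6 kcal/mol of a difference compares with 7.4 kcal/mol for a reaction energy on its own: at least double; what is measured is the change of level, not the error of either level.

In this pair the difference changes by 0.7 kcal/mol, within the rule's 1.3 kcal/mol; the 4-methoxyphenyl member lies lower at B3LYP/def2-SVP, while at B3LYP-D3(BJ)/def2-SVP no lower member can be named.

How often such an estimate holds was counted on some computed cases of the class; for further cases it may hold less often.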